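The drawing comes first: `c1(c[n:5]c2cc(-c3[nH]c(nn3)S(=O)(=O)C)ccc2c1)Br.c1([CH2:8][Br:6])ccc(F)cc1>>n1nc(-c2cc3[n+:5](cc(cc3cc2)Br)[CH2:8]c2ccc(cc2)F)[nH]c1S(C)(=O)=O.[Br-:6]`. The forecaster reasoned that two neutral partners would become a cation and a bromide anion, and that this separation of charge would be costly with nothing nearby to stabilise it. The change drawn is an SN2 attack on an alkyl halide by a pyridine-type nitrogen. N5 is the ring nitrogen of the substrate, and C8 is the methylene carbon of the fluorobenzyl bromide. In the drawing N5-C8 forms and C8-Br6 breaks. The products are a cation with its positive charge at N5 and a bromide ion.

The benzylic position should help, since the ring next to C8 could conjugate with that carbon at the saddle point. The forecaster expected a looser transition state from this, and a lower barrier than a simple alkyl bromide would give. The forecaster judged N5 a poor nucleophile. The bromine on its ring should weaken it, and the triazole with its methylsulfonyl group should do so more remotely. The large polar substrate might offset this somewhat by stabilising the developing dipole. The forecaster weighed these effects against each other and concluded with one figure for the barrier. It pictured a late transition state with much of the charge passed to the departing bromide. It reasoned that C8-Br6 would be stretched well beyond its normal length. It also expected N5-C8 to be well developed, but clearly longer than the bond in the product.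

What does the calculation give for the barrier? The neural network potential OrbMol v2 yielded energies and coordinates. Gas-phase electronic energy is meant, measured from the complex of both partners, except where stated. The step needs a 32.2 kcal/mol barrier. The blind guess of 26.0 kcal/mol for the barrier ended up 6.2 kcal/mol too low. One initial conformer underlies the barrier.

Now the two partners and their bonds. The charges and the Wiberg bond orders are from GFN2-xTB. Across the pair, the substrate has given up charge at the transition state, and the fluorobenzyl bromide has taken up charge at the saddle point. How far has each bond changed at the transition state? The new bond carries a bond order of 0.27 for N5-C8 at the transition state. The computed geometries set an N5-C8 distance of 1.51 Å at the end of the path beside N5-C8 of length 2.07 Å in the transition structure. The forecast of 2.05 Å for N5-C8 ended up 0.02 Å too short. The bond that breaks carries a bond order of 0.47 for C8-Br6. Here the optimised structures have a C8-Br6 length of 1.97 Å at the reactant end of the path and a C8-Br6 distance of 2.63 Å at the saddle point. The forecast of 2.50 Å for C8-Br6 ended up 0.13 Å too short. The potential imitates ωB97M-V with def2-TZVPD.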